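`C/[CH:1]=[CH:9]/[CH2:8][O:7]/[CH:2]=[CH:3]/c1ccc(C(F)(F)F)cc1`

The vinyl carbon C3 carries an aryl ring with a trifluoromethyl group at its para position, and the alkene carbon C1 carries a methyl group. C3 is double-bonded to C2, which holds the ether oxygen O7; O7 is joined to the methylene carbon C8, C8 to C9, and C9 is double-bonded to C1. The step as drawn is `C/[CH:1]=[CH:9]/[CH2:8][O:7]/[CH:2]=[CH:3]/c1ccc(C(F)(F)F)cc1>>C[C@H:1]([CH:9]=[CH2:8])[C@@H:3](c1ccc(C(F)(F)F)cc1)[CH:2]=[O:7]`. The step drawn here, read from left to right, is a Claisen-type [3,3]-sigmatropic rearrangement of an allyl vinyl or allyl aryl ether, sulfide or amine. C3-C1 forms and O7-C8 breaks; C2-O7 rises to a double bond, C8-C9 rises to a double bond, C3-C2 drops to a single bond and C9-C1 drops to a single bond. At the transition state the six reacting atoms form a ring in the boat form.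

The forecaster reasoned that the boat form would lie above the chair form, with eclipsing across the forming bond. Closer contact between the groups on C1 and C3 should add to the climb. The forecaster thought that the aryl ring on C3 would ease the step slightly, and it reasoned that the carbonyl emerging at C2 and O7 would give a strong driving force. The methyl group on C1 should also help bond formation. The forecaster concluded that the barrier would stand somewhat above that of the chair path. The forecaster reasoned that C3-C1 would change before O7-C8, since the aryl ring at C3 and the methyl group at C1 should both favour bond making. The transition state should be central, and the path should run in one stage to the aldehyde with no intermediate.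

Here the level is B3LYP-D3(BJ)/def2-SVP in the gas phase, energies are told in electronic energy and a barrier is measured from the minimum at the reactant end of the path, save where something else is named. The bond orders are of Wiberg's kind, in the IAO basis.

How high is the transition state? The calculation arrives at a barrier that comes to 34.0 kcal/mol above the minimum at the reactant end of the path, in electronic energy at ωB97M-V/def2-TZVP//B3LYP-D3(BJ)/def2-SVP in the gas phase. The path's own energies give a barrier that comes to 27.1 kcal/mol above the minimum at the reactant end of the path, in electronic energy at B3LYP-D3(BJ)/def2-SVP in the gas phase. The blind forecast of 30.0 kcal/mol for the barrier in electronic energy above the minimum at the reactant end of the path at B3LYP-D3(BJ)/def2-SVP in the gas phase lies 2.9 kcal/mol over the calculated value.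

Where does the transition state lie? 40% of the stretch of the path in which the bonds change lies before the transition state. The blind forecast that the transition state would be central holds: judged by how far the bond changes have come at the transition state, 46% on average (under 40% early, over 60% late), the transition state is central; the per cent of the stretch says where it lies on the way, which is another measure. The blind forecast that the path would run in one stage holds: the path runs in one stage.

Do C3-C1 and O7-C8 change together or one after the other? The forecast that C3-C1 would change before O7-C8 along the path does not hold: along the path O7-C8 changes before C3-C1. O7-C8 has made half of its change by 29% of the stretch of the path in which the bonds change, and C3-C1 has made half of its change by 63% of that stretch.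

For C3-C1 and O7-C8, the pair to watch, 50% into the stretch of the path in which the bonds change, the electronic energy at B3LYP-D3(BJ)/def2-SVP in the gas phase stands at 26.4 kcal/mol above the minimum at the reactant end of the path; C3-C1 is 2.41 Å long (bond order 0.33), O7-C8 is 2.22 Å long (0.19). Watching the same pair once more, 98% into that stretch the energy stands at 7.2 kcal/mol; C3-C1 is 1.72 Å long (bond order 0.85), O7-C8 is 2.62 Å long (0.01). From the point at 98% of that stretch the energy has 17.2 kcal/mol yet to fall to the minimum at the product end of the path. The calculation gives a reaction energy of -10.0 kcal/mol between the minima at the two ends of the path, in electronic energy at B3LYP-D3(BJ)/def2-SVP in the gas phase.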